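The forecaster's first thought: this would be a methyl group hopping from one nitrogen to its neighbour on the far side of a carbon. I keep that in mind and look at the structures myself.

The reactant is `C/[N:5]=[C:7](/N)[NH:1][CH3:2]`. The product is `[H]/[N:1]=[C:7](\N)[N:5](C)[CH3:2]`. C2 is a methyl carbon. In the reactant it is bonded to N1. In the product it is bonded to N5. Both nitrogens are bonded to C7. So C2-N1 breaks and C2-N5 forms. In the drawing the double bond also changes sides: N1-C7 rises to a double bond, and C7-N5 drops to a single bond. The reacting atoms N1, C7, N5 and C2 form a ring of four atoms at the transition state.

Now the forecast, step by step. The forecaster reasoned that C2 could use the lone pairs of the two nitrogens in a front-side substitution. It reasoned that this would force a small angle at C2 between the entering and the leaving nitrogen. A substitution at carbon should prefer a collinear arrangement, the forecaster argued. The forecaster pictured the methyl carbon as weakly bound between the two nitrogens, like a cation above a delocalised anion. From that picture it expected a very costly step. The forecaster thought the extra amino group on C7 would stabilise the delocalised fragment and take something off the cost. Its estimate should therefore sit toward the cheaper side of its range.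

Next, the position. The forecaster reasoned that both sides would be close in energy, since the same kinds of bonds appear on each. The transition state should then be close to symmetric, with both bonds to C2 stretched alike. The forecaster guessed a central saddle point.

Then the lengths. The forecaster assumed a short distance between N1 and N5, with C2 perched over that edge. It expected both partial bonds to be stretched by a like amount. The breaking bond should be a shade the longer one, it thought.

That is the forecast. I turn to the calculation.

The saddle point and the energies are the RGD1 data set's: electronic energies at B3LYP-D3/TZVP in the gas phase, each side as the set optimised it. The set assigned the saddle point to this reaction with a trained classifier and reports no path followed from it at a DFT level. Bond orders (Wiberg, IAO basis) and IAO charges are ours, at B3LYP-D3(BJ)/def2-SVP on the set's geometries.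

I take the geometry at C2 to begin with. The forming contact comes out as C2-N5 measuring 2.12 Å at the transition state. On this distance, the forecast of 2.03 Å for C2-N5 was 0.09 Å too short, which counts as a hit. The optimised saddle point has C2-N1 measuring 2.13 Å. The forecast of 2.08 Å for C2-N1 was 0.05 Å too short, which counts as a hit.

Now the bond orders around the ring. I find C2-N5 with a bond order of 0.43 and C2-N1 with a bond order of 0.46. The two bonds at C7 show N1-C7 with a bond order of 1.39 and C7-N5 with a bond order of 1.41.

How far has each bond to C2 come? C2-N5 has made 43% of its change in bond order, and C2-N1 has made 55% of its change in bond order. The two forming and breaking bonds have made 49% of their change in bond order on average. As to where the saddle point sits: the blind forecast that the transition state would be central holds: the saddle point is central.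

Energies come last. The two sides differ by a 0.5 kcal/mol reaction energy. The way back has a 71.6 kcal/mol reverse barrier above the product. The forward step has a 72.1 kcal/mol barrier above the reactant. For that height, the blind forecast of 78.0 kcal/mol for the barrier was 5.9 kcal/mol too high.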